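The bonds to be made and broken are read from the labels in `O=[C:6]([CH:4]=[N+:1]=[N-:5])[CH2:3]Cc1cc(F)cc(F)c1>>[N:5]#[N:1].O=[C:6]=[CH:4][CH2:3]Cc1cc(F)cc(F)c1`: C3-C4 forms, while C3-C6 and C4-N1 break. The step drawn here, read from left to right, is a Wolff rearrangement. The reactant `[N-:5]=[N+:1]=[CH:4][C:6](=O)[CH2:3]Cc1cc(F)cc(F)c1` is a diazo ketone. C6 is its carbonyl carbon, double-bonded to oxygen and singly bonded to C3 and C4. C4 carries one hydrogen and is double-bonded to N1, which bears a formal positive charge. N1 is double-bonded to the terminal N5, which bears a formal negative charge. C3 is a methylene carbon, and its remaining carbon neighbour is a second methylene group attached to a benzene ring with fluorine at both meta positions. Two molecules stand on the right of the arrow. One is dinitrogen `[N:5]#[N:1]`, in which N1 and N5 are joined by a triple bond and carry no formal charge. The other is the ketene `O=[C:6]=[CH:4][CH2:3]Cc1cc(F)cc(F)c1`. C3 passes from C6 to C4, taking its two hydrogens and the chain with it. C6-C4 rises to a double bond, and C6 stands between oxygen and C4 with a double bond to each. C4 ends bonded to its hydrogen, to C3 and to C6. Each barrier stands above the reactant at its lowest located minimum; one level serves throughout, B3LYP-D3(BJ)/def2-SVP, and the energies are electronic; the structures are the gas-phase ones throughout, and a solvent model is laid on them in single-point calculations. For this step the calculation gives a barrier of 43.1 kcal/mol in a conductor-like polarizable continuum model of acetonitrile and of 43.8 kcal/mol in the SMD (solvation model based on density) continuum model of acetonitrile; the shift with the change of model is +0.7 kcal/mol. With 110 steps of this class counted, this change of model moves the barrier by +0.6 kcal/mol in the median; +0.3 kcal/mol to +0.8 kcal/mol covers eight of ten steps; this step, itself counted, lies within that span. If a further step of this class is in question, add 0.6 kcal/mol to the value in the conductor-like model of acetonitrile, and the result estimates that step's barrier in the SMD model of acetonitrile; the margin on that is 0.3 kcal/mol (so far does the span reach from its median); that margin is on the change of model alone. With this step's own numbers the rule reads 43.1 kcal/mol plus 0.6 kcal/mol, or 43.7 kcal/mol, and the calculation in the SMD model of acetonitrile has 43.8 kcal/mol; the two lie 0.1 kcal/mol apart, inside the margin; with nothing added the gap would be 0.7 kcal/mol. On the same geometries the more reliable ωB97M-V/def2-TZVP puts this step's gas-phase barrier 10.4 kcal/mol lower than B3LYP-D3(BJ)/def2-SVP does.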